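The question: which bonds change in the step `N[C:9](O)=[O:6].O=[C:7]=[N:1]O>>N[C@:9]1(O)[O:6][C:7](=O)[N:1]1O`, what barrier does it have, and what margin applies to a further step of its kind? The steps classed with this one are steps that start from two molecules, taken from a public data set and computed anew; they share one pattern of bonds with it: a carbon-nitrogen bond forms, a carbon-oxygen bond forms, a carbon-nitrogen double bond becomes a single bond and a carbon-oxygen double bond becomes a single bond. In the steps of one class the same bonds change and the same ones share an atom; the members have at most 9 non-hydrogen atoms.

In `N[C:9](=[O:6])O`, carbamic acid, C9 carries an amino group and a hydroxyl group beside its double bond to O6. In `O=[C:7]=[N:1]O`, an isocyanate, C7 carries two double bonds, one to N1 and one to an oxygen atom, and N1 bears a hydroxyl group. The two molecules join at two places. N1 attaches to C9 in the new bond C9-N1, and O6 attaches to C7 in the new bond O6-C7. C9-O6 drops to a single bond, and N1-C7 drops to a single bond. At the saddle point the reacting atoms C9, O6, C7 and N1 form a ring of four atoms. The product `N[C@:9]1(O)[O:6][C:7](=O)[N:1]1O` is a four-membered ring as drawn: C9 now bears the amino group and the hydroxyl group and is drawn as a stereocentre, C7 bears a carbonyl oxygen, and N1 bears its hydroxyl group.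

The two barriers told here count from the separated molecules; in this class two molecules meet at the saddle point; all at B3LYP-D3(BJ)/def2-SVP in the gas phase, the geometries and harmonic frequencies too. No vibration is ever at rest; what all of them keep at absolute zero is the zero-point energy, and its change enters the barrier. With zero-point energy the barrier of this step reads 19.1 kcal/mol, in electronic energy 17.5 kcal/mol: they differ by the correction, +1.6 kcal/mol. Four in five of 46 counted steps of the class show a correction from +0.9 kcal/mol to +2.3 kcal/mol, median +1.6 kcal/mol; this step's correction lies inside that range. For a further step of the class: its electronic barrier plus 1.6 kcal/mol, margin 0.7 kcal/mol: enough in at least four of five counted steps. Here: 19.1 kcal/mol by the sum, 19.1 kcal/mol by the calculation: 0.0 kcal/mol apart, inside the margin.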